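`C[C:4](C)=[C:8](O)[N:3]=[C:6]=O`

Four atoms make up the ring in which everything happens here: C4, C8, N3 and C6. In the starting material `C[C:4](C)=[C:8](O)[N:3]=[C:6]=O` three of the ring's four links are already there. C4, which carries two methyl groups, is double-bonded to C8. C8 bears the hydroxyl group and is tied by a single bond to N3. N3 in turn is the nitrogen of an isocyanate group, double-bonded to C6, and C6 ends in its oxygen. The missing link is the one between the two ends of this chain.

In the product `C[C:4]1(C)[C:6](=O)[N:3]=[C:8]1O` that link exists. C4-C6 forms, and a four-membered ring closes. The other three links are redrawn around it. C8-C4 drops to a single bond. C8-N3 rises to a double bond. N3-C6 drops to a single bond, while C6 keeps its oxygen as a carbonyl group. C4 becomes a ring carbon with four carbon neighbours, still holding both methyl groups. No atom leaves and none arrives.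

For somebody who wants to make this ring, the open questions are practical ones. How high is the top of the path? Where along the bond changes does that top lie? Do the four bonds change in one go, or does the path have separate parts? And how long is C4-C6 at the top and near the product end?

Two conventions have to be fixed for what comes next. On energies, barriers are counted from the minimum at the reactant end of the path; unless something else is named they are given in electronic energy, in the gas phase, at B3LYP-D3(BJ)/def2-SVP. On bonding, bond orders are Wiberg bond orders in the IAO basis.

The way the four bonds share the work comes out of the calculation plainly: along the path the bonds change in one stage.

Now to the top of the path, where the thing to look at is the gap between the two chain ends, C4 and C6. The calculation finds that 35% into the stretch of the path in which the bonds change, the electronic energy at B3LYP-D3(BJ)/def2-SVP in the gas phase stands at 35.8 kcal/mol above the minimum at the reactant end of the path; C4-C6 is 2.07 Å long (bond order 0.39). As for the place of the saddle point, judged by how far the bond changes have come, the transition state is central.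

The height of that top is what decides whether the ring closure is worth trying. The calculation gives a barrier of 35.8 kcal/mol in electronic energy above the minimum at the reactant end of the path at B3LYP-D3(BJ)/def2-SVP in the gas phase. With the energy taken again on the same geometries, it gives a barrier of 31.6 kcal/mol in electronic energy above the minimum at the reactant end of the path at ωB97M-V/def2-TZVP//B3LYP-D3(BJ)/def2-SVP in the gas phase.

Beyond the top, the new ring bond is again what to watch, along with the energy that goes with it. How does the molecule stand close to the product end of the bond changes? There the calculation finds that 95% into the stretch of the path in which the bonds change, the electronic energy at B3LYP-D3(BJ)/def2-SVP in the gas phase stands at 21.5 kcal/mol above the minimum at the reactant end of the path; C4-C6 is 1.64 Å long (bond order 0.83).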